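`[H]/N=[C:1]([C:8](C)=O)/[CH:6]=[N:3]/O`

Look at what is drawn. C1 carries the imine nitrogen with its hydrogen, the acetyl group through C8, and C6. C6 is the carbon end of an oxime group, and its nitrogen N3 bears a hydroxyl group. Here is the reaction: `[H]/N=[C:1]([C:8](C)=O)/[CH:6]=[N:3]/O>>C[C:8](=O)[N:3](O)[CH:6]=[C:1]=N`. Compare the two sides and you can see the acetyl group travel from C1 to N3: C8-C1 breaks, and the new bond C8-N3 forms. Meanwhile C1-C6 rises to a double bond and C6-N3 drops to a single bond. At the transition state the reacting atoms C8, C1, C6 and N3 form a ring of four atoms.

What would a blind forecaster predict from the structures alone? The forecaster reasoned that the lone pair on N3 should attack the carbonyl carbon C8. The forecaster expected C8-N3 to begin forming while C8-C1 stayed intact, and expected C8-C1 to break only afterwards. The path should then run in two stages through a single transition state. The forecaster argued that the four-membered ring and the costly cumulated product should both add to the barrier. With both bonds partly present at the saddle, the transition state should be central.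

Now you can follow the path itself. Unless something else is named, an energy here is an electronic energy at B3LYP-D3(BJ)/def2-SVP in the gas phase, and a barrier is counted from the minimum at the reactant end of the path. By bond order is meant the Wiberg bond order in the IAO basis.

Watch C8 with its two partners, N3 and C1. 1% into the stretch of the path in which the bonds change, the electronic energy at B3LYP-D3(BJ)/def2-SVP in the gas phase stands at 18.7 kcal/mol above the minimum at the reactant end of the path; C8-N3 is 2.27 Å long (bond order 0.07), C8-C1 is 1.56 Å long (0.89).

Where does the transition state lie? The transition state lies at 41% of the stretch of the path in which the bonds change. Look at C8-N3 and C8-C1 at that point. 41% into the stretch of the path in which the bonds change, the electronic energy at B3LYP-D3(BJ)/def2-SVP in the gas phase stands at 67.5 kcal/mol above the minimum at the reactant end of the path; C8-N3 is 1.73 Å long (bond order 0.60), C8-C1 is 2.02 Å long (0.39). The point at 41% of that stretch is not the path's end: its energy stands 54.4 kcal/mol above the minimum at the product end of the path. The calculation puts the overall change at a 13.1 kcal/mol reaction energy in electronic energy between the minima at the two ends of the path at B3LYP-D3(BJ)/def2-SVP in the gas phase.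

How high is the barrier? The path shows a barrier in electronic energy above the minimum at the reactant end of the path at B3LYP-D3(BJ)/def2-SVP in the gas phase that comes to 67.5 kcal/mol. Right beside it stands a barrier in electronic energy above the minimum at the reactant end of the path at ωB97M-V/def2-TZVP//B3LYP-D3(BJ)/def2-SVP in the gas phase that comes to 71.6 kcal/mol. The blind forecast of 38.0 kcal/mol for the barrier in electronic energy above the minimum at the reactant end of the path at B3LYP-D3(BJ)/def2-SVP in the gas phase lies 29.5 kcal/mol under the calculated value.

In what order do the two bonds change? The blind forecast that C8-N3 would change before C8-C1 along the path does not hold: along the path C8-C1 and C8-N3 change together. C8-N3 is half changed at 40% of the stretch of the path in which the bonds change; C8-C1 is half changed at 38% of that stretch.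

On the position of the saddle, the blind forecast that the transition state would be central holds: judged by how far the bond changes have come, the transition state is central.

And the shape of the path? The forecast that the path would run in two stages holds: the path runs in two stages through a single transition state, with no minimum between them.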